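In `O=[C:6]=[C:7](Cl)Cl` the two chlorines sit on C7, and the oxygen sits on C6, which is joined to C7 by a double bond. In `[CH:2]#[C:9]CC(F)F` the triple bond runs from C2, which carries a hydrogen, to C9, which carries a two-carbon chain ending in two fluorines. The whole change as drawn is `O=[C:6]=[C:7](Cl)Cl.FC(F)C[C:9]#[CH:2]>>O=[C:6]1[C:7](Cl)(Cl)[C:9](CC(F)F)=[CH:2]1`.

As drawn, from left to right, this step is a [2+2] cycloaddition of a ketene with an alkyne to a cyclobutenone.

C7-C9 forms and C6-C2 forms, so C6, C7, C9 and C2 end up in a four-membered ring in the drawn product. C7-C6 drops to a single bond; C2-C9, triple in the starting alkyne, is double in the product.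

The saddle point and the minima on both sides were optimised at B3LYP-D3(BJ)/def2-SVP, and every other level here is a single point on those geometries. For someone planning this coupling, two things are open. How high is the barrier at each level? And how far does the number shift from one level to the next?

Unless something else is named, an energy here is an electronic energy at B3LYP-D3(BJ)/def2-SVP in the gas phase and a barrier is counted from the separated molecules.

Take the shifts one at a time, beginning with a change of basis set: from B3LYP-D3(BJ)/def2-SVP to B3LYP-D3(BJ)/6-31G(d)//B3LYP-D3(BJ)/def2-SVP the barrier, counted from the separated molecules, falls by 2.0 kcal/mol; both barriers are in electronic energy in the gas phase. Next, from B3LYP-D3(BJ)/def2-SVP to B3LYP/6-31G(d)//B3LYP-D3(BJ)/def2-SVP the barrier, counted from the separated molecules, rises by 5.2 kcal/mol; both barriers are in electronic energy in the gas phase. Third, with another functional, from B3LYP-D3(BJ)/def2-SVP to M06-2X/6-31G(d)//B3LYP-D3(BJ)/def2-SVP the barrier, counted from the separated molecules, rises by 3.2 kcal/mol; both barriers are in electronic energy in the gas phase. Last of the four, from B3LYP-D3(BJ)/def2-SVP to PBE0-D3(BJ)/def2-SVP//B3LYP-D3(BJ)/def2-SVP the barrier, counted from the separated molecules, falls by 2.6 kcal/mol; both barriers are in electronic energy in the gas phase.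

Now the barriers themselves, in the same order. The calculation starts from a 9.8 kcal/mol barrier in electronic energy above the separated molecules at B3LYP-D3(BJ)/def2-SVP in the gas phase. The first single point carries a 7.8 kcal/mol barrier in electronic energy above the separated molecules at B3LYP-D3(BJ)/6-31G(d)//B3LYP-D3(BJ)/def2-SVP in the gas phase. The second carries a 15.0 kcal/mol barrier in electronic energy above the separated molecules at B3LYP/6-31G(d)//B3LYP-D3(BJ)/def2-SVP in the gas phase. The third comes out as a 13.0 kcal/mol barrier in electronic energy above the separated molecules at M06-2X/6-31G(d)//B3LYP-D3(BJ)/def2-SVP in the gas phase. The fourth comes out as a 7.2 kcal/mol barrier in electronic energy above the separated molecules at PBE0-D3(BJ)/def2-SVP//B3LYP-D3(BJ)/def2-SVP in the gas phase.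

What separates the two sides of the drawn equation? The starting figure here is a -59.6 kcal/mol reaction energy in electronic energy between the separate, relaxed molecules of the two sides at B3LYP-D3(BJ)/def2-SVP in the gas phase. The single points, in the same order, begin with a -61.9 kcal/mol reaction energy in electronic energy between the separate, relaxed molecules of the two sides at B3LYP-D3(BJ)/6-31G(d)//B3LYP-D3(BJ)/def2-SVP in the gas phase and a -55.4 kcal/mol reaction energy in electronic energy between the separate, relaxed molecules of the two sides at B3LYP/6-31G(d)//B3LYP-D3(BJ)/def2-SVP in the gas phase. Then come a -61.2 kcal/mol reaction energy in electronic energy between the separate, relaxed molecules of the two sides at M06-2X/6-31G(d)//B3LYP-D3(BJ)/def2-SVP in the gas phase and a -68.6 kcal/mol reaction energy in electronic energy between the separate, relaxed molecules of the two sides at PBE0-D3(BJ)/def2-SVP//B3LYP-D3(BJ)/def2-SVP in the gas phase.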